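`C=CC[N+:6](=[CH2:3])[O-:5].N#C[C:7](C#N)=[CH2:4]`

The ring of atoms in which the bonds change holds five reacting atoms at the saddle point, C3, N6, O5, C4 and C7, and the reaction as drawn is `C=CC[N+:6](=[CH2:3])[O-:5].N#C[C:7](C#N)=[CH2:4]>>C=CC[N:6]1[CH2:3][C:7](C#N)(C#N)[CH2:4][O:5]1`.

The step drawn here, read from left to right, is a 1,3-dipolar cycloaddition of a nitrone to an alkene.

What are the two molecules? The nitrone `C=CC[N+:6](=[CH2:3])[O-:5]` has a nitrogen, N6, that carries three groups: a double bond to the methylene carbon C3, a single bond to the oxygen O5, and an allyl group. As drawn, N6 bears a formal positive charge and O5 a formal negative one. The alkene `[CH2:4]=[C:7](C#N)C#N` has a double bond between the methylene carbon C4 and the carbon C7, and C7 carries two cyano groups.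

Which new bonds join the two molecules? Two bonds form, both between the partners. C3-C7 forms, joining the methylene end of the nitrone to the carbon that bears the cyano groups. O5-C4 forms, joining the oxygen of the nitrone to the methylene end of the alkene.

What becomes of the bonds already there? C3-N6 drops to a single bond, and C7-C4 drops to a single bond. N6-O5 is drawn as a single bond on both sides of the arrow. The formal charges on N6 and O5 are gone in the product `C=CCN1CC(C#N)(C#N)CO1`, which is drawn neutral.

What stands on the reacting atoms? C3 and C4 each carry two hydrogens and no other group. C7 carries no hydrogen, and its two cyano groups stay on it, so that in the product it is bonded to four carbons: C3, C4 and the two cyano carbons. N6 keeps its allyl group, attached through a methylene carbon, and the double bond at the end of that group stands unchanged on both sides of the arrow. O5 carries no group of its own: in the nitrone it is bonded to N6 alone, and in the product to N6 and C4.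

What does the product ring look like? It runs from N6 to C3, on to C7 and C4, then to O5 and back to N6, with the allyl group on N6 and the cyano pair on C7.

Energies are electronic, at B3LYP-D3(BJ)/def2-SVP in the gas phase, counted from the complex of the two partners; how far a bond has come means the share made of its change in Wiberg bond order between the path's two ends. The step has a barrier of 7.3 kcal/mol and a reaction energy of -13.9 kcal/mol. At the saddle point C3-C7 measures 2.46 Å (bond order 0.22) and O5-C4 measures 1.71 Å (bond order 0.62). On the mean the two forming bonds have come 41% of their way at the saddle point; the 415 steps of its class computed alike show a median of 39%, eight of ten between 30% and 42%: this step lies at the upper edge of that span, within a point of its end. Halved at the median of their reaction energies, -20.9 kcal/mol, these steps show a median of 37% at the saddle points of the more downhill half and of 41% in the other half: in this class the bonds have come less far at the saddle points of the more downhill steps; this step is of the less downhill half. Over 87 classes computed alike the classes' saddle points lie at a median of 27% in the most downhill third of the classes, by their median reaction energies (-107.9 kcal/mol to -31.5 kcal/mol), of 39% in the middle third and of 51% in the third at the uphill end (-9.5 kcal/mol to +39.7 kcal/mol); this step's class, at -20.9 kcal/mol, stands in the middle third; for related steps textbooks know this direction, the more downhill the earlier the saddle point, as the Hammond postulate. Within 9 points of the median of this step's class: there lie eight of ten or more of its steps, and so much a next step of the class has to allow for; less far the more downhill that next step is.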